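`[Cl:1][C:8][Cl:6].[CH:7]#[CH:2]>>[Cl:1][C:8]1([Cl:6])[CH:7]=[CH:2]1`

`[Cl:1][C:8][Cl:6].CC(C)(C)[C:2]#[CH:7]>>CC(C)(C)[C:2]1=[CH:7][C:8]1([Cl:1])[Cl:6]`

The two reactions shown share their class: either one, taken from left to right as drawn, is an addition of a singlet carbene to an alkyne (a cyclopropene forms).

One thing separates the two drawings: where the hydrogen member has a hydrogen on C2, the tert-butyl member has a tert-butyl group. On the left-hand side of each reaction stand two separate molecules: the carbene, whose carbon C8 bears two chlorine atoms, and an alkyne with the triple bond C7-C2. On the right-hand side stands one molecule, a cyclopropene. Its ring has three atoms. The right-hand side has two bonds that the left-hand side lacks, the same in both members: C8-C7 and C8-C2 form. No bond is gone outright; C7-C2, triple on the left, is a double bond on the right. The group that is changed sits directly on C2, an atom whose bonds change: on the left-hand side it is attached to the alkyne, and on the right-hand side to the double bond of the ring.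

For both members the reaction energy is taken between the separate, relaxed molecules of the two sides, right-hand side less left-hand side; the reaction energies compared are electronic ones, from the single level B3LYP-D3(BJ)/def2-SVP; in the solvent model no structure is relaxed again: reactants and products stand as optimised in the gas phase; reaction energies are ranked with their signs, the more negative being the lower, and not ranked at 1.0 kcal/mol or less apart.

The hydrogen member's reaction energy in the gas phase amounts to -69.8 kcal/mol, the tert-butyl member's to -74.3 kcal/mol: a difference of 4.5 kcal/mol, and the tert-butyl member lies lower.

Taken in a conductor-like polarizable continuum model of acetonitrile, the reaction energy is -69.0 kcal/mol in the hydrogen member's case and -73.7 kcal/mol in the tert-butyl member's, so that the tert-butyl member lies 4.7 kcal/mol lower.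

The difference, the tert-butyl member's reaction energy less the hydrogen member's, is what a formal exchange would cost or give: the tert-butyl member's reaction forwards together with the hydrogen member's backwards.

Putting the conductor-like model of acetonitrile in place of the gas phase shifts the hydrogen member's reaction energy by +0.8 kcal/mol and the tert-butyl member's by +0.6 kcal/mol; that takes the difference from -4.5 kcal/mol to -4.7 kcal/mol: a change of 0.2 kcal/mol.

The count for this class covers 177 pairs built from 135 reactions: the median sizes are 0.4 kcal/mol for the shift of a reaction energy and 0.3 kcal/mol for the change of a difference; in eight pairs out of ten the change stays at 0.7 kcal/mol or less; a lower member can be named in the gas phase in 79 pairs: in the conductor-like model of acetonitrile the same member is lower in 67, the other in none, and the call is too close in 12; this pair is part of that count.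

If the pair is a new one of this class, take the difference as it stands in the gas phase and use that value in the conductor-like model of acetonitrile: eight pairs out of ten stay within 0.7 kcal/mol; the ranking is kept in 67 of 79 ranked pairs; for a single reaction energy the median shift is 0.4 kcal/mol, above the difference's 0.3 kcal/mol yet under two times that; the counts compare one setting with the other and give no verdict on the continuum model.

Carried over unchanged, this pair's difference would be off by 0.2 kcal/mol, within the 0.7 kcal/mol allowed; the tert-butyl member stays the lower member, in the gas phase and in the conductor-like model of acetonitrile.

How often such an estimate holds was counted on some computed cases of the class; for further cases it may hold less often.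

The gas-phase reaction energies are better taken from ωB97M-V/def2-TZVP, which on the same geometries gives -64.9 kcal/mol for the hydrogen member and -68.4 kcal/mol for the tert-butyl member.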